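Here is the step on the board: `COC(=O)[C:8]1=[CH:2][C@@H:3]2C[C@H](C=O)[C@H:7]1[O:9][C:4]2=O>>COC(=O)[C:8]1=[CH:7][C@@H](C=O)C[CH:3]=[CH:2]1.O=[C:4]=[O:9]`. The forecaster thought that the bridge of C4 and O9 would leave whole as carbon dioxide. It expected the remaining ring to become a cyclohexadiene. The step drawn here, read from left to right, is a retro-Diels-Alder loss of carbon dioxide from the bicyclic adduct of a 2-pyrone and an alkene.

What can you read off the drawing for yourself? C4 and O9 bridge C3 and C7 across a six-membered ring of carbons. The ester group stands on C8, and the formyl group stands on the carbon next to C7. Two bonds break, C3-C4 and C7-O9. In the same step C3-C2 and C8-C7 rise to double bonds, C2-C8 drops to a single bond, and O9-C4 rises to a double bond.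

Now put yourself in the forecaster's place, with no computer at hand. How high should the barrier be? The forecaster argued that this loss of carbon dioxide would need heating. It reasoned that the ester group on C8 would do little to move the barrier. It judged that the formyl group would be too remote from the breaking bonds to matter.

Which bond should stretch further? The forecaster reasoned that the carbon-oxygen bond would be the more polarizable of the two. It expected a carboxylate-like fragment to develop, with an allylic cation on the carbon side. The forecaster concluded that C7-O9 would be stretched further than C3-C4.

And where should the saddle point sit between the two ends? The forecaster assumed that both bonds would be well extended there, and it thought that the release of carbon dioxide would be strongly exothermic. The forecaster concluded that the transition state would be central.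

Now turn to the calculation, and take the energy to begin with. For everything that comes next, unless something else is named, barriers are counted from the reactant at its lowest located minimum and given in electronic energy, in the gas phase, at M06-2X/def2-TZVP//B3LYP-D3(BJ)/def2-SVP. How high is the climb, then? The calculation gives a 40.7 kcal/mol barrier at M06-2X/def2-TZVP//B3LYP-D3(BJ)/def2-SVP in the gas phase, in electronic energy, above the reactant at its lowest located minimum. The blind forecast of 31.0 kcal/mol for the barrier in electronic energy above the reactant at its lowest located minimum at M06-2X/def2-TZVP//B3LYP-D3(BJ)/def2-SVP in the gas phase was 9.7 kcal/mol too low. The step as a whole comes to a -2.6 kcal/mol reaction energy at M06-2X/def2-TZVP//B3LYP-D3(BJ)/def2-SVP in the gas phase, in electronic energy, between the separate, relaxed molecules of the two sides. At this level, the release of carbon dioxide is less exothermic than the forecaster expected.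

What about the geometry? Take the bond to the carbonyl carbon of the bridge. The optimised path opens with a C3-C4 distance of 1.53 Å at the reactant end of the path, and next comes a C3-C4 distance of 1.82 Å at the transition state. The forecast of 2.15 Å for C3-C4 was 0.33 Å too long.

Now the bond to the ring oxygen. Here you start from a C7-O9 distance of 1.44 Å at the reactant end of the path and arrive at a C7-O9 distance of 2.12 Å at the transition state. The forecast of 2.25 Å for C7-O9 was 0.13 Å too long, which counts as a hit.

How far have these two bonds come in electronic terms? For this part of the story, charges are IAO charges and bond orders are Wiberg bond orders in the IAO basis, at B3LYP-D3(BJ)/def2-SVP. Compare the two breaking bonds at the saddle point directly: the bond order of C7-O9 at the transition state, 0.29, is smaller than that of C3-C4, 0.55. Look now at the neighbouring bonds, where you find C3-C2 with a bond order of 1.31 at the transition state, C8-C7 with a bond order of 1.38 and O9-C4 with a bond order of 1.51. Beside them stands C2-C8 with a bond order of 1.37.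

Put those on a scale from reactant to product. C3-C4 has covered 41% of the way to its product bond order, and C7-O9 has covered 68% of the way to its product bond order. On average the two breaking bonds stand at 54% of their change in bond order.

Where, then, does the saddle point sit? The blind forecast that the transition state would be central holds: this is a central transition state.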